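What the forecaster had in front of it: `c1c([C@:2]([CH2:8]CC#CCN(CC)CC)(C2SCCCS2)[O:5][C:4](=[O:1])C)cccc1>>[C:2](/C1SCCCS1)(c1ccccc1)=[CH:8]/CC#CCN(CC)CC.[C:4]([OH:1])(C)=[O:5]`. The drawing shows a loss of acetic acid from an acetate. The forecaster pictured one concerted cyclic transition state, with carbonyl oxygen O1 reaching round to take H8 from C8. It reasoned that the bond changes should be strongly asynchronous, with cleavage of C2-O5 outrunning proton transfer. It pictured the departing group as an acetate in a tight ion pair, and it expected considerable carbocation character on C2. The forecaster reasoned that the phenyl ring on a tertiary benzylic C2 should stabilise that charge if it could rotate towards conjugation. The forecaster judged that flattening at the quaternary centre should help as well. Both effects should put the barrier well below that of a simple primary acetate, and they should put it somewhat below that of a plain tertiary alkyl acetate. The forecaster expected the dithiane ring to work slightly against this through inductive withdrawal by its sulfurs. It expected those polarisable sulfurs to offer some compensation. The forecaster expected little influence from the remote amine and alkyne on the chain, and it thought C8 an ordinary methylene carbon with no special acidity. The forecaster reasoned that the ordered cyclic transition state should cost little entropy, and it expected the free energy barrier to sit about level with the enthalpic one. The forecaster concluded that C2-O5 should be heavily stretched at the saddle point given the cation-stabilising centre. It expected C8-H8 to be only moderately extended.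

Now the calculation. OrbMol v2 (a neural network potential) produced the structures and energies. The potential approximates ωB97M-V/def2-TZVPD. Every electronic energy holds a correction from a small network trained on like steps at the potential's target DFT level. Gas-phase free energy (1 atm, 298 K, low modes after Grimme) is meant, counted from the path's first minimum. The calculation gives this step a 36.1 kcal/mol barrier. The blind guess of 33.0 kcal/mol for the barrier was 3.1 kcal/mol too low. The two sides of the step are set apart by a reaction energy that comes to -4.1 kcal/mol between the path's two minima, with the products still together as one complex. A single initial conformer lies behind the barrier.

Geometry next, beginning with the hydrogen's new partner. The optimised structures have an O1-H8 distance of 1.43 Å in the transition structure and O1-H8 measuring 0.98 Å at the end of the path. Bond orders are Wiberg values, taken from GFN2-xTB. The forming and breaking bonds show O1-H8 with a bond order of 0.27 at the transition state, C2-O5 with a bond order of 0.19 and C8-H8 with a bond order of 0.54. The acetate carbon C4 has C4-O1 with a bond order of 1.41 and O5-C4 with a bond order of 1.51. The carbon skeleton adds C8-C2 with a bond order of 1.30.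

Back to lengths, and to the carbon-oxygen bond. Here the computed structures have C2-O5 at 1.47 Å at the start of the path and C2-O5 measuring 2.20 Å at the saddle. The forecast of 2.35 Å for C2-O5 turned out 0.15 Å too long. One length remains, on the carbon that gives up its hydrogen. That bond shows C8-H8 measuring 1.08 Å in the path's first minimum and C8-H8 measuring 1.24 Å at the saddle point. The guess of 1.30 Å for C8-H8 proved 0.06 Å too long. The thermal terms stem from the potential without the correction.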